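Let us put the step on the board: `c1(c(c(c(Br)c2c1OC(C2)(C)C)Br)Br)OC[C@@H]([N:3](CCC[CH2:4][Br:5])C(C)C)O>>Brc1c(c2OC(C)(Cc2c(c1Br)Br)C)OC[C@@H]([N+:3]1(C(C)C)CCC[CH2:4]1)O.[Br-:5]`. The forecaster's first thought was that the lone pair of N3 should attack C4 from the side opposite Br5. In kind, the step is a displacement of bromide by an amine of the same chain, which closes a ring. Let us read the drawing together. The reactant is neutral, and N3 carries an isopropyl group, a four-carbon chain ending at C4, and a carbon bearing a hydroxyl group. On the board, N3-C4 forms and C4-Br5 breaks. The drawn product is a five-membered ring around a positively charged nitrogen, plus bromide.

The forecaster reasoned that a neutral reactant would become an ion pair in the gas phase. It argued that this charge separation should raise the barrier and make the transition state late. The forecaster assumed that bromide would have to leave substantially before the new bond could pay for the cost. It thought the four-carbon tether would bring N3 close to C4, and it reasoned that an open primary carbon should help. The forecaster judged that the groups around N3 would make it a weaker nucleophile, and that the neighbouring oxygen would lower its electron density slightly. The barrier should go up on that count. The forecaster expected the hydroxyl group to reach toward the departing bromine and ease the developing bromide through a weak contact. The ring bearing three bromines might give a little help too. That help should bring the barrier down again. The forecaster pictured C4-Br5 as greatly stretched at the saddle point, and it expected the forming N3-C4 bond to be fairly advanced.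

Now we leave the forecast for the calculation. The origin of the energies and geometries is a neural network potential, OrbMol v2. Gas-phase electronic energy is meant, counted from the starting minimum. How high is the climb? For this ring closure we have a barrier that comes to 25.0 kcal/mol. The blind forecast of 27.0 kcal/mol for the barrier lay 2.0 kcal/mol too high. Setting the two sides against each other, we get a reaction energy that comes to -4.4 kcal/mol between the two end minima, where the products lie together as an ion pair. One starting conformer underlies the barrier.

We turn to the saddle point itself. Bond orders are of Wiberg's kind, computed with GFN2-xTB. How far have the two bonds come? We read an N3-C4 bond order of 0.31 at the saddle point alongside a C4-Br5 bond order of 0.55. On the carbon-bromine side we have C4-Br5 measuring 1.96 Å in the path's first minimum, then a C4-Br5 distance of 2.51 Å at the transition state. The guess of 2.60 Å for C4-Br5 lay 0.09 Å too long. On the nitrogen side we write down an N3-C4 distance of 1.53 Å at the path's end, then an N3-C4 distance of 2.08 Å in the transition state. The guess of 2.05 Å for N3-C4 lay 0.03 Å too short. The potential stands in for ωB97M-V/def2-TZVPD.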